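Question: for the step `COC(=O)C[C:9]1=[CH:6][CH:1]=[CH:8][C@:2]1(C)[CH:7]=O>>COC(=O)C[C@@:9]1([CH:7]=O)[CH:6]=[CH:1][CH:8]=[C:2]1C`, which bonds change, how far does its barrier differ between two kinds of calculation, and what is to be allowed for on a next step of its class?

The bond C7-C9 has to form and the bond C7-C2 has to break. As drawn, from left to right, this step is a [1,5]-sigmatropic shift of an acyl group around a cyclopentadiene ring.

The reactant is a methyl ester that carries a cyclopentadiene ring on its side chain. The five ring atoms are C9, C6, C1, C8 and C2. C2 is the one saturated ring carbon and a stereocentre: besides its ring neighbours C8 and C9, it bears a methyl group and the formyl group, whose carbon is C7. C9 is an alkene carbon, double-bonded to C6, and it bears a methylene group that links the ring to the ester group. The second ring double bond joins C1 and C8, and C6, C1 and C8 each bear one hydrogen. C2 and C9 are ring neighbours, so the formyl group leaves one ring atom for the atom next to it.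

The formyl group keeps its oxygen and its hydrogen. C7-C2 breaks and the new bond C7-C9 forms. Around the ring, C9-C6 drops to a single bond and C1-C8 drops to a single bond, while C6-C1 rises to a double bond and C2-C8 rises to a double bond. In the product, C9 is the saturated ring carbon and the stereocentre, bearing both the formyl group and the methylene group, and C2 is an alkene carbon that bears the methyl group.

Geometries from B3LYP-D3(BJ)/def2-SVP; on them electronic energies in the gas phase, barriers from the reactant at its lowest located minimum. This step's barrier reads 12.6 kcal/mol at M06-2X/def2-TZVP and 14.1 kcal/mol at ωB97M-V/def2-TZVP, a move by +1.5 kcal/mol. For that change the class's median is +1.6 kcal/mol over 136 steps computed alike; eight of ten lie between +1.2 kcal/mol and +1.9 kcal/mol; this step lies inside that span. A next step of this class computed alike: its barrier at M06-2X/def2-TZVP plus the class's median, give or take 0.4 kcal/mol, is what to expect at ωB97M-V/def2-TZVP: it held in eight of ten or more of these steps. For this step too the sum came within the allowance: 14.2 kcal/mol, 0.1 kcal/mol from its barrier at ωB97M-V/def2-TZVP; taken as it is, the barrier at M06-2X/def2-TZVP misses that at ωB97M-V/def2-TZVP by 1.5 kcal/mol; this step is itself among the 136 steps counted.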